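Which bonds have to be made and which broken, atom label by atom label? Here is the step as drawn: `COC(=O)[N-:3]/[N+:6](C)=[N:1]/C.CS[C:8]#[C:7]C>>COC(=O)[N:3]1[N:6](C)[N:1](C)[C:8](SC)=[C:7]1C`. As drawn, from left to right, this step is a 1,3-dipolar cycloaddition of an azimine to an alkyne.

Take the reactants one at a time. The azimine, `C/[N:1]=[N+:6](\C)[N-:3]C(=O)OC`, is an open chain of three nitrogens, N3, N6 and N1. N3 bears the negative charge and a methoxycarbonyl group, N6 bears the positive charge and a methyl group, and N1 carries a methyl group of its own. And the partner? The alkyne `C[C:7]#[C:8]SC` has C8 and C7 joined by a triple bond, with a methylthio group on C8 and a methyl group on C7.

What do you have to make? Two bonds form: N1-C8 and N3-C7, one at each end of the nitrogen chain and one at each end of the alkyne. What is gone? You will find no pair of atoms joined on the reactant side and parted on the product side. The N1-N6 double bond drops to a single bond, and the C8-C7 triple bond drops to a double bond. The product, `COC(=O)[N:3]1[C:7](C)=[C:8](SC)[N:1](C)[N:6]1C`, is one neutral molecule with a ring of five atoms: N3, N6, N1, C8 and C7.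

The class is one in which two molecules become one; the geometries, the harmonic frequencies and the energies all come from one level, B3LYP-D3(BJ)/def2-SVP in the gas phase; both reaction energies are differences between the separate, relaxed molecules of the two sides, product side less reactant side. The electronic reaction energy of this step, -67.8 kcal/mol, becomes -64.0 kcal/mol with zero-point energy: the correction amounts to +3.8 kcal/mol. Every vibration keeps some energy even at absolute zero, its zero-point energy; one molecule made from two has more vibrations than the two had together. Taking every class together, over 22,029 computed steps in which two molecules become one, none larger than 28 non-hydrogen atoms, the median of the corrections is +4.5 kcal/mol and four in five fall between +3.4 kcal/mol and +5.6 kcal/mol; for a step whose class is not counted, that gives: electronic reaction energy plus 4.5 kcal/mol, margin 1.1 kcal/mol. That count is mostly of cycloadditions, though, and a whole class of any kind can lie outside its margin. For the 413 steps counted in this class alone the correction has a median of +4.1 kcal/mol and spans +3.6 kcal/mol to +4.5 kcal/mol in four cases of five; this step's own correction lies inside that range. To estimate the reaction energy with zero-point energy of a further step of this class, add 4.1 kcal/mol to its electronic reaction energy and allow 0.5 kcal/mol, that range's farthest reach from its median; both margins are on the correction between the two kinds of energy, neither on the level's own error. This step by the coarser rule: -63.3 kcal/mol, against -64.0 kcal/mol from the calculation, a gap of 0.7 kcal/mol, inside that rule's margin of 1.1 kcal/mol. The class's rule on this step: -67.8 kcal/mol plus 4.1 kcal/mol gives -63.7 kcal/mol, 0.3 kcal/mol from the computed -64.0 kcal/mol, inside the class's margin of 0.5 kcal/mol; the nearer estimate is the class's.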